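Start with what sits around the reacting atoms in `C/[C:6]([C:3](=[O:7])[C:8](N)=O)=[CH:9]\O`. C3 is a ketone carbon, double-bonded to O7. On one side it carries C8, the carbonyl carbon of a primary amide. On the other side it is joined to C6, which bears a methyl group and is double-bonded to C9. C9 carries one hydrogen and a hydroxyl group, so this end of the molecule is an enol. In the product `C[C:6](=[C:3]=[O:7])[CH:9](O)[C:8](N)=O` the amide carbon has moved. C8-C9 forms and C3-C8 breaks. C3-C6 rises to a double bond, C6-C9 drops to a single bond, and C3 ends up double-bonded to both C6 and O7, which is a ketene. C9 becomes a saturated carbon carrying the hydroxyl group, the amide and a hydrogen. At the transition state C3, C6, C9 and C8 make up a four-membered ring, and O7 hangs outside it.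

What would one make of this from the drawings alone? The forecaster reasoned that an amide carbonyl carbon could not bridge two carbons comfortably. It therefore expected C3-C8 to stretch ahead of the closing of C8-C9. The forecaster thought that the ketene product would lie above the conjugated starting material, so that the transition state should come late and look like the product. The forecaster pictured the loosening of the old bond and the final swing of C8 onto C9 as separate phases, so it expected two stages over a single barrier. For the height, the forecaster argued that lost conjugation and the cramped bridging arrangement would make the barrier large.

Now walk the path from the reactant end. Two conventions are needed for that: the level is B3LYP-D3(BJ)/def2-SVP in the gas phase and the energies are given in electronic energy, unless something else is named; a barrier is counted from the minimum at the reactant end of the path, and the bond orders are of Wiberg's kind, in the IAO basis. The thing to watch throughout is C8 and its two carbon neighbours, the one it leaves and the one it is heading for. A look at the migrating carbon on the reactant side of the top: 23% into the stretch of the path in which the bonds change, the electronic energy at B3LYP-D3(BJ)/def2-SVP in the gas phase stands at 56.5 kcal/mol above the minimum at the reactant end of the path; C8-C9 is 2.31 Å long (bond order 0.06), C3-C8 is 1.83 Å long (0.70).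

Next, look at the same two distances in the middle of the stretch, where C8 hangs between C3 and C9. There, 50% into that stretch the energy stands at 71.9 kcal/mol; C8-C9 is 2.13 Å long (bond order 0.40), C3-C8 is 2.11 Å long (0.29).

Where does the top of the hill stand on this walk? In the computed path the transition state lies at 46% of the stretch of the path in which the bonds change. As to its position, the blind forecast that the transition state would be late does not hold: judged by how far the bond changes have come, the transition state is central.

Do the two bonds to C8 trade places one after the other? For the old bond, C3-C8 is half changed at 41% of the stretch of the path in which the bonds change, and for the new one, C8-C9 is half changed at 54% of that stretch. On the sequence: the blind forecast that C3-C8 would change before C8-C9 along the path has the numbers leaning in its favour: they put C3-C8 ahead, though not by enough on every measure for a firm call. The forecast that the path would run in two stages does not hold: along the path the bonds change in one stage.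

That leaves the question a synthetic chemist asks before anything else: how high is the hill? The path tops out with a barrier of 72.4 kcal/mol in electronic energy above the minimum at the reactant end of the path at B3LYP-D3(BJ)/def2-SVP in the gas phase. A single-point check on the same geometries returns a barrier of 73.3 kcal/mol in electronic energy above the minimum at the reactant end of the path at ωB97M-V/def2-TZVP//B3LYP-D3(BJ)/def2-SVP in the gas phase. Regarding the height, the blind forecast of 42.0 kcal/mol for the barrier in electronic energy above the minimum at the reactant end of the path at B3LYP-D3(BJ)/def2-SVP in the gas phase came out 30.4 kcal/mol too low.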